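`CC(=O)/[CH:4]=[N+:3](/C)[O-:9].COC(=O)O[CH:1]=[CH2:8]`

What changes in this ring closure when the group on C1 of the alkene is swapped?

Let's begin with the drawing. The methoxycarbonyloxy member is `CC(=O)/[CH:4]=[N+:3](/C)[O-:9].COC(=O)O[CH:1]=[CH2:8]>>COC(=O)O[C@H:1]1[O:9][N:3](C)[C@@H:4](C(C)=O)[CH2:8]1`, and the methoxymethyl member is `CC(=O)/[CH:4]=[N+:3](/C)[O-:9].COC[CH:1]=[CH2:8]>>COC[C@@H:1]1[O:9][N:3](C)[C@H:4](C(C)=O)[CH2:8]1`. Each starts from `CC(=O)/[CH:4]=[N+:3](/C)[O-:9]`, which carries an acetyl group on C4 and a methyl group on N3; N3 bears the positive formal charge and O9 the negative one. The alkene has a bare methylene end, C8, and C1 holds the group that varies. C4-C8 forms and O9-C1 forms, closing a ring of C1, O9, N3, C4 and C8. C4-N3 and C8-C1 each drop to a single bond.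

The change sits on C1, an atom that gains a bond. In the methoxycarbonyloxy member an oxygen is attached directly to C1, and that oxygen is joined to a carbonyl group. In the methoxymethyl member C1 holds a saturated carbon, and the ether oxygen stands on that carbon.

From these structures one would expect the acetyl group on C4 to pull electron density out of the dipole. The forecaster reasoned that the rate should depend on how well the alkene can push electron density into the dipole. The oxygen on C1 of the methoxycarbonyloxy member should donate its lone pair into the double bond, and the neighbouring carbonyl would drain part of that push. In the methoxymethyl member the saturated carbon would insulate the oxygen from the double bond. The forecaster expected the methoxycarbonyloxy member to have the lower barrier, and it guessed how wide the gap would be.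

For the energies that follow, energies are given in electronic energy at ωB97M-V/def2-TZVP//B3LYP-D3(BJ)/def2-SVP in the gas phase and a barrier is counted from the separated molecules, unless something else is named. As to the order of the two members, the blind forecast that the methoxycarbonyloxy member would have the lower barrier holds: the barrier in electronic energy above the separated molecules at ωB97M-V/def2-TZVP//B3LYP-D3(BJ)/def2-SVP in the gas phase for the methoxycarbonyloxy member, 10.6 kcal/mol, is lower than that for the methoxymethyl member, 11.8 kcal/mol. The blind forecast of 2.0 kcal/mol for the gap by which the methoxycarbonyloxy member would lie below the other, both barriers taken in electronic energy above the separated molecules at ωB97M-V/def2-TZVP//B3LYP-D3(BJ)/def2-SVP in the gas phase, came out 0.8 kcal/mol too large, which counts as a hit. For the change on C1 itself, the barrier in electronic energy above the separated molecules at ωB97M-V/def2-TZVP//B3LYP-D3(BJ)/def2-SVP in the gas phase of the methoxycarbonyloxy member lies 1.2 kcal/mol below that of the methoxymethyl member.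

Next, look at each transition state. Each one is exo, with the acetyl carbonyl group s-trans to the C4-N3 bond, and the reacting atoms form a ring of five atoms. The varied group stands on C1. The bonds to ask about are O9-C1 at that carbon, then C4-C8 at the methylene end. By bond order is meant the Wiberg bond order in the IAO basis, at B3LYP-D3(BJ)/def2-SVP. C4-C8 and O9-C1 are about equally far along at the transition state of the methoxymethyl member. Across the pair, the two members are about the same in the mean share of their change in bond order that the two forming bonds have made, the share of its change in bond order that C4-C8 has made and the share of its change in bond order that O9-C1 has made, all at the transition state. The synchronicity at the transition state of the methoxymethyl member, 0.98, is larger than that at the transition state of the methoxycarbonyloxy member, 0.90. As for the position on the path, the transition state is early in both members.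

At the end of the step, the reaction energy in electronic energy between the separate, relaxed molecules of the two sides at ωB97M-V/def2-TZVP//B3LYP-D3(BJ)/def2-SVP in the gas phase for the methoxycarbonyloxy member, -39.3 kcal/mol, is lower than that for the methoxymethyl member, -37.0 kcal/mol. For a last look at the barriers, the barrier in electronic energy above the separated molecules at B3LYP-D3(BJ)/def2-SVP in the gas phase for the methoxymethyl member, 7.9 kcal/mol, is higher than that for the methoxycarbonyloxy member, 6.0 kcal/mol.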